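`O=[N+]([O-])c1cccc(-[c:5]2[n:6][n:3][n:9](-c3ccccc3)[n:8]2)c1`

You have two bonds to break, C5-N6 and N9-N3, and two bonds that change their order, C5-N8 and N3-N6, and this is the reaction that asks for them: `O=[N+]([O-])c1cccc(-[c:5]2[n:6][n:3][n:9](-c3ccccc3)[n:8]2)c1>>O=[N+]([O-])c1cccc([C:5]#[N+:8][N-:9]c2ccccc2)c1.[N:6]#[N:3]`. The step drawn here, read from left to right, is a loss of dinitrogen from a 2,5-disubstituted tetrazole to a nitrile imine.

What is the molecule on the left? It is a five-membered ring of one carbon and four nitrogens, and you can walk round it as C5, N6, N3, N9, N8 and back to C5. What sits on that ring? C5 carries a phenyl ring with a nitro group meta to the bond that joins the two rings. N9 carries a plain phenyl ring. N6, N3 and N8 carry no substituent.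

Now look at where the two substituted atoms stand. C5 and N9 are each joined to N8, which lies between them, and N6 and N3 form the other arc of the ring. The ring therefore divides along C5-N6 and N9-N3 into two pieces: the pair N6 and N3, and the chain of C5, N8 and N9 with both aryl groups on it. Does any pair of atoms meet for the first time here? No: every pair bonded in the products is already bonded in the ring.

What leaves? N6 and N3 depart as dinitrogen, with N3-N6 drawn as a triple bond. What remains? An open chain in which C5-N8 is drawn as a triple bond, N8 bears a formal positive charge, and N9, still holding its phenyl ring, bears a formal negative charge.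

Counted from the reactant at its lowest located minimum: electronic energies, gas phase, geometries from B3LYP-D3(BJ)/def2-SVP throughout. From M06-2X/def2-TZVP to ωB97M-V/def2-TZVP this step's barrier goes from 46.9 kcal/mol to 48.8 kcal/mol: by +1.9 kcal/mol. The 171 steps of its class computed alike show +1.3 kcal/mol in the median for that change, eight of ten between +0.7 kcal/mol and +1.8 kcal/mol: this step lies over the upper end of that span. A next step of this class computed alike: its barrier at M06-2X/def2-TZVP plus the class's median, give or take 0.6 kcal/mol, is what to expect at ωB97M-V/def2-TZVP: it held in eight of ten or more of these steps. On this step itself 46.9 kcal/mol with the median added gives 48.2 kcal/mol, 0.6 kcal/mol from the 48.8 kcal/mol at ωB97M-V/def2-TZVP: within that allowance; the allowance is the longer of the span's two sides, so a step beyond the span's nearer end can still lie within the allowance; with nothing added the two barriers lie 1.9 kcal/mol apart; this step is itself among the 171 steps counted.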